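`[CH2:3]=[S+:8][O-:9].C[C:4](C)=[CH:7]C=O>>C[C:4]1(C)[O:9][S:8][CH2:3][C@@H:7]1C=O`

`[CH2:3]=[S+:8][O-:9].C[C:4](C)=[CH:7]C(F)(F)F>>C[C:4]1(C)[O:9][S:8][CH2:3][C@@H:7]1C(F)(F)F`

As drawn, from left to right, either reaction is a 1,3-dipolar cycloaddition of a sulfine (a thiocarbonyl oxide) to an alkene.

One thing differs between the two drawings: the group on C7, a formyl group in the formyl member and a trifluoromethyl group in the trifluoromethyl member. Everything else is shared, so one account does for both. The sulfine is the same molecule each time: methylene carbon C3 is double-bonded to sulfur S8, S8 carries the formal plus charge, and its oxygen O9 carries the formal minus charge. In the alkene partner, C4 bears two methyl groups and is double-bonded to C7, which bears one hydrogen and the varied group. Two new bonds form: C3-C7 and O9-C4. No bond is drawn as breaking outright. C3-S8 drops to a single bond, and C7-C4 drops to a single bond. The varied group sits directly on C7, so it is attached to an atom that takes on a new bond. Each product is a neutral five-membered ring, running O9, S8, C3, C7, C4 and closing back on O9. C4 keeps its two methyl groups, and C7 keeps the varied group and is drawn as a stereocentre.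

The geometries come from B3LYP-D3(BJ)/def2-SVP for both levels; for either member a barrier is the height above the separated molecules; the numbers compared are electronic energies in the gas phase; a gap is called only where it is larger than 1.0 kcal/mol.

At M06-2X/def2-TZVP, the formyl member has a barrier of 15.9 kcal/mol and the trifluoromethyl member one of 17.1 kcal/mol; the formyl member's is the lower by 1.2 kcal/mol.

For the formyl member the barrier at ωB97M-V/def2-TZVP is 16.4 kcal/mol, for the trifluoromethyl member it is 17.3 kcal/mol: 0.9 kcal/mol apart, and so too close to call.

Going from M06-2X/def2-TZVP to ωB97M-V/def2-TZVP, the barrier of the formyl member moves by +0.5 kcal/mol, that of the trifluoromethyl member by +0.2 kcal/mol; with its sign, as the trifluoromethyl member's barrier less the formyl member's, the gap reads +1.2 kcal/mol and then +0.9 kcal/mol: a move of 0.3 kcal/mol.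

Taking the counted pairs of the class together, 481 pairs of 378 reactions, 0.3 kcal/mol is the median size of a barrier's move and 0.2 kcal/mol that of a gap's; eight of ten gaps move by 0.4 kcal/mol or less; counted over the 337 pairs whose gap is called at M06-2X/def2-TZVP: the same order at ωB97M-V/def2-TZVP in 320, the other order in none, too close to call in 17; this pair is among those counted.

Should a further pair of this class come up, the gap at M06-2X/def2-TZVP stands for the gap at ωB97M-V/def2-TZVP, give or take 0.4 kcal/mol in eight cases of ten; the barriers themselves move somewhat further: 0.3 kcal/mol in the median against 0.2 kcal/mol, less than twice as far; how true either level is lies outside these numbers.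

With 0.3 kcal/mol, the move of this pair's gap lies within the allowance of 0.4 kcal/mol; the pair's order, called at M06-2X/def2-TZVP, comes too close to call at ωB97M-V/def2-TZVP.

How often such an estimate holds was counted on some computed cases of the class; for further cases it may hold less often.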